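`C[C:6]#[N+:5][O-:8].C[CH:7]=[O:1]`

Student: How much does one methyl group on C7 change the barrier when `CC#[N+][O-]` adds to a carbonyl group?

Tutor: Let us begin with the drawing of the methyl member: `C[C:6]#[N+:5][O-:8].C[CH:7]=[O:1]>>C[C:6]1=[N:5][O:8][C@@H:7](C)[O:1]1`. Carbon C6 of the triple bond takes up O1 of the carbonyl group, and the terminal oxygen O8 takes up the carbonyl carbon C7. Two bonds form, C6-O1 and O8-C7, and a ring of five atoms closes: C6, N5, O8, C7 and O1. O1-C7 drops to a single bond, and C6-N5 drops to a double bond.

The hydrogen member is the same reaction of `CC#[N+][O-]`, with `[CH2:7]=[O:1]` in place of `C[CH:7]=[O:1]`. C7 carries a hydrogen there and a methyl group in the other member. The varied group sits directly on an atom that gains a bond, and O1, the other atom of the carbonyl group, is its neighbour.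

That leaves three things open. How high is the barrier in each member? What does O8-C7, the new bond at the carbon bearing the group, look like at the transition state? And where does each step end?

Take the energy question now. The level is ωB97M-V/def2-TZVP//B3LYP-D3(BJ)/def2-SVP in the gas phase, the energies are given in electronic energy and a barrier is counted from the separated molecules, unless something else is named. In the calculation, going from the hydrogen member to the methyl member raises the barrier in electronic energy above the separated molecules at ωB97M-V/def2-TZVP//B3LYP-D3(BJ)/def2-SVP in the gas phase by 2.0 kcal/mol, from 8.6 kcal/mol to 10.6 kcal/mol.

Now to the transition states. The group stands on C7. The bond to ask about next is O8-C7. How long is it in each member? O8-C7 at the transition state of the hydrogen member, 2.06 Å, is shorter than that bond at the transition state of the methyl member, 2.10 Å.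

The other new bond starts at O1, the neighbour of C7. How do the two distances compare within each member? O8-C7 at the transition state of the hydrogen member, 2.06 Å, is longer than C6-O1, 2.00 Å, and O8-C7 at the transition state of the methyl member, 2.10 Å, is longer than C6-O1, 1.98 Å.

Next come the progress of the bonds and how evenly they change. By bond order is meant the Wiberg bond order in the IAO basis, at B3LYP-D3(BJ)/def2-SVP. The two members are about the same in the C6-O1 distance, the mean share of their change in bond order that the two forming bonds have made and the synchronicity, all at the transition state.

Where does the saddle point lie along the path? The transition state is early in both members.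

Then the end of the path. The methyl member closes to `CC1=NO[C@@H](C)O1`, the hydrogen member to `CC1=NOCO1`. The reaction energy in electronic energy between the separate, relaxed molecules of the two sides at ωB97M-V/def2-TZVP//B3LYP-D3(BJ)/def2-SVP in the gas phase for the methyl member, -42.0 kcal/mol, is higher than that for the hydrogen member, -44.1 kcal/mol.

Last, a look at the two barriers with the method used for the geometries. The barrier in electronic energy above the separated molecules at B3LYP-D3(BJ)/def2-SVP in the gas phase for the methyl member, 9.3 kcal/mol, is higher than that for the hydrogen member, 7.6 kcal/mol.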